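Groups at the reacting atoms, read off `CN(C)C(=O)[C@@H:8](C)[CH2:6][O:2][C:3](C)=[O:4]>>C[C:3]([OH:4])=[O:2].CN(C)C(=O)[C:8](C)=[CH2:6]`: C8 carries a methyl group, a dimethylamide group and H8. Its neighbour C6 is a methylene carbon bearing O2, and O2 links C6 to C3, the carbonyl carbon of an acetyl group, with O4 as the carbonyl oxygen. The step drawn here, read from left to right, is an ester pyrolysis (syn elimination of an acid from a carboxylic or carbonic ester). Left side: one molecule, `C[C:3](=[O:4])[O:2][CH2:6][C@H:8](C)C(=O)N(C)C`, an acetate ester whose alcohol part carries the dimethylamide group. Right side: two molecules, acetic acid, `C[C:3](=[O:2])[OH:4]`, and an unsaturated amide, `[CH2:6]=[C:8](C)C(=O)N(C)C`, with a terminal methylene group. H8-O4 is the new bond, and H8 passes from C8 to O4. C8-H8 breaks and C6-O2 breaks, the two bonds gone from the reactant. C8-C6 rises to a double bond. In the acid, O2-C3 rises to a double bond and C3-O4 drops to a single bond, with O2 as the carbonyl oxygen and O4 as the hydroxyl oxygen. C8, a stereocentre in the reactant, is an alkene carbon in the amide product, bearing the methyl group and the dimethylamide group.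

Reaction energies are differences between the separate, relaxed molecules of the two sides; all energies are electronic energies in the gas phase; the two levels differ in how the energy is computed, not in the structures: the geometries are those of B3LYP-D3(BJ)/def2-SVP. This step's reaction energy reads 21.2 kcal/mol at B3LYP-D3(BJ)/def2-SVP and 14.6 kcal/mol at B3LYP-D3(BJ)/def2-TZVP; the shift is -6.6 kcal/mol. Within the class, over 220 counted steps, shifts run from -6.3 kcal/mol to -4.7 kcal/mol in eight cases of ten, with a median of -5.3 kcal/mol; this step, one of those counted, lies under that span. As to a further step of the class, take 5.3 kcal/mol off the value at B3LYP-D3(BJ)/def2-SVP, and the result estimates that step's reaction energy at B3LYP-D3(BJ)/def2-TZVP, give or take 1.0 kcal/mol (how far that span reaches from its median); what the margin covers is the shift's spread among the counted steps, not the error of either level. On this step: 21.2 kcal/mol less 5.3 kcal/mol gives 15.9 kcal/mol; at B3LYP-D3(BJ)/def2-TZVP the calculation gives 14.6 kcal/mol; the two values lie 1.3 kcal/mol apart, outside the margin.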